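`c1coc(/[C:6](=[CH:5]/[CH:8]=[CH2:9])[CH:2]=[CH2:7])c1>>c1coc([C:6]2=[CH:2][CH2:7][CH2:9][CH:8]=[CH:5]2)c1`

`CC(=O)c1ccc(/[C:6](=[CH:5]/[CH:8]=[CH2:9])[CH:2]=[CH2:7])cc1>>CC(=O)c1ccc([C:6]2=[CH:2][CH2:7][CH2:9][CH:8]=[CH:5]2)cc1`

Each of the two reactions drawn here, read from left to right, is a 6 pi electrocyclic ring closure.

Both reactions share one six-carbon chain, which runs C7, C2, C6, C5, C8, C9. In each reactant this chain is a hexatriene with its double bonds at C2-C7, C5-C6 and C8-C9, and its two ends, C7 and C9, are methylene carbons. These two ends join: C9-C7 forms as a new single bond and closes the chain into a ring. No bond breaks. Along the chain, C2-C7 drops to a single bond, C5-C6 drops to a single bond and C9-C8 drops to a single bond. C6-C2 rises to a double bond, and C8-C5 rises to a double bond. The one group that differs stands on C6. In the 2-furyl member it is a furan ring, bound to C6 through the ring carbon next to oxygen. In the 4-acetylphenyl member it is a benzene ring that carries an acetyl group at the position opposite C6. C6 is an inner carbon of the chain and no end of the new bond: it stands two bonds from C7 and three bonds from C9. Each product is a cyclohexadiene whose ring runs C6, C2, C7, C9, C8, C5, with double bonds at C6-C2 and C8-C5 and with C7 and C9 as ring methylene carbons. The 2-furyl member's product keeps its furan ring on C6, and the 4-acetylphenyl member's product keeps its substituted benzene ring there.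

Either member's barrier starts from the reactant at its lowest located minimum; the geometries come from B3LYP-D3(BJ)/def2-SVP for both levels; at 1.0 kcal/mol or less a gap counts as too close to call; the barriers are given in electronic energy, in the gas phase. At M06-2X/def2-TZVP, the 2-furyl member has a barrier of 28.3 kcal/mol and the 4-acetylphenyl member one of 29.3 kcal/mol: 1.0 kcal/mol apart, and so too close to call. At ωB97M-V/def2-TZVP one finds a barrier of 28.1 kcal/mol for the 2-furyl member and of 29.2 kcal/mol for the 4-acetylphenyl member: the two lie 1.1 kcal/mol apart, and the 2-furyl member has the lower barrier. From M06-2X/def2-TZVP to ωB97M-V/def2-TZVP the 2-furyl member's barrier moves by -0.2 kcal/mol and the 4-acetylphenyl member's by -0.1 kcal/mol: the gap (the 4-acetylphenyl member's barrier less the 2-furyl member's) goes from +1.0 kcal/mol to +1.1 kcal/mol and so moves by 0.1 kcal/mol. For the 146 pairs counted in this class, which 97 reactions make up, a single barrier moves by a median of 0.2 kcal/mol, the gap of a pair by a median of 0.2 kcal/mol, signs left aside; eight of ten gaps stay within 0.4 kcal/mol; of the 76 pairs whose gap is called at M06-2X/def2-TZVP, the order at ωB97M-V/def2-TZVP is the same in 58, the reverse in none and too close to call in 18; this pair is one of those counted. When a further pair of the class is taken up, the gap at M06-2X/def2-TZVP carries over to ωB97M-V/def2-TZVP as it is, within 0.4 kcal/mol in eight cases of ten; a barrier by itself moves by 0.2 kcal/mol in the median, no further than a gap (0.2 kcal/mol); how true either level is lies outside these numbers. This pair's own move of the gap, 0.1 kcal/mol, lies within the 0.4 kcal/mol that covers eight cases of ten; the order of the two is too close to call at M06-2X/def2-TZVP and called at ωB97M-V/def2-TZVP, with the 2-furyl member the lower.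

How often such an estimate holds was counted on some computed cases of the class; for further cases it may hold less often.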